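`c1ccc([C:3]#[N+:8][S-:1])cc1.[CH:7]#[CH:5]`

Notes to self on this one. In the nitrile sulfide, C3 bears a phenyl ring and is triply bonded to N8, and N8 is also bonded to S1, with the formal plus on N8 and the formal minus on S1. In ethyne, C7 and C5 are triply bonded to each other and each bears one hydrogen. As drawn: `c1ccc([C:3]#[N+:8][S-:1])cc1.[CH:7]#[CH:5]>>c1ccc(-[c:3]2[n:8][s:1][cH:5][cH:7]2)cc1`. As drawn, from left to right, this step is a 1,3-dipolar cycloaddition of a nitrile sulfide to an alkyne.

C3 and S1 are the two ends of the three-atom unit, with N8 between them. Two bonds form: C3-C7 and S1-C5. The labels pair the phenyl-bearing carbon with C7 and the sulfur with C5. The two ends of ethyne are alike, so swapping C5 and C7 gives the same drawn product. C3-N8, a triple bond in the nitrile sulfide, is a ring bond in the product, and C7-C5, triple in ethyne, is a ring bond there too. The product is a phenyl-substituted isothiazole, with a five-membered ring of one sulfur, one nitrogen and three carbons, and it has no formal charges.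

A solvent model enters by single points alone, on the geometries optimised in the gas phase; the zero of every barrier is the separated molecules; the barriers told here are electronic energies, all at B3LYP-D3(BJ)/def2-SVP. This step's barrier is 6.5 kcal/mol in the gas phase and 7.8 kcal/mol in a conductor-like polarizable continuum model of toluene, and the shift is +1.3 kcal/mol. Among the steps counted for the class, 413 in all, eight of ten shifts lie from +1.0 kcal/mol to +2.0 kcal/mol, around a median of +1.3 kcal/mol; this step is one of the counted; it lies within that span. Where a further step of this class comes in, to get the barrier in the conductor-like model of toluene, add 1.3 kcal/mol to the one in the gas phase, the margin being 0.7 kcal/mol, the farthest that the span runs from its median; the margin is on the shift alone, not on how true the continuum model is; more than half of the median shift is margin here (0.7 kcal/mol of 1.3 kcal/mol): the direction carries to a further step, the size much less so. For the step at hand, 6.5 kcal/mol plus 1.3 kcal/mol gives 7.8 kcal/mol, the very value computed in the conductor-like model of toluene, to the tenth; had nothing been added, 1.3 kcal/mol would lie between the two.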